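The reactant `O=[C:9]1[CH2:6][CH:1]=[CH:5][C@@H:8](C(F)(F)F)[O:3]1` is a six-membered lactone. Its ring runs from the carbonyl carbon C9 to the methylene carbon C6, on through the alkene carbons C1 and C5 to C8, and back to C9 through the ring oxygen O3. C8 carries a trifluoromethyl group and a hydrogen atom; C9 carries the exocyclic carbonyl oxygen. The products are `O=[C:9]=[O:3]` and the diene `[CH2:6]=[CH:1]/[CH:5]=[CH:8]\C(F)(F)F`. To get there, C6-C9 breaks and C8-O3 breaks. C6-C1 rises to a double bond, C5-C8 rises to a double bond, O3-C9 rises to a double bond, and C1-C5 drops to a single bond. C9 leaves with its two oxygen atoms, and the four carbons C8, C5, C1 and C6 remain as a conjugated chain with the trifluoromethyl group at one end.

From the structures alone, the forecaster pictured a pericyclic fragmentation through a cyclic transition state and expected no intermediate on the way. The forecaster reasoned that the carbon-oxygen bond at C8 should be weaker than the carbon-carbon bond at C9. It reasoned that O3 could start to build the second carbonyl bond of carbon dioxide while the carbon-carbon bond was still largely intact, so the carbon-oxygen bond was expected to stretch earlier. For the height of the climb, the forecaster argued that two sigma bonds would have to be given up while the developing pi systems of diene and carbon dioxide would compensate only in part. It thought that the trifluoromethyl group would disfavour positive character at C8 and would push the barrier up somewhat. The forecaster judged that both breaking bonds would have come some way at the top, and it expected the transition state to be central.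

Two conventions are needed to follow the path. For energies, unless something else is named, an energy here is an electronic energy at B3LYP-D3(BJ)/def2-SVP in the gas phase, and a barrier is counted from the minimum at the reactant end of the path. For the bonds, bond orders are Wiberg bond orders in the IAO basis and charges are IAO charges.

The place to look is the pair of breaking bonds close to the top of the profile: at 49% of the stretch of the path in which the bonds change the electronic energy at B3LYP-D3(BJ)/def2-SVP in the gas phase is 49.1 kcal/mol above the minimum at the reactant end of the path, with C6-C9 at 1.77 Å (bond order 0.63), C8-O3 at 2.11 Å (0.35). The location of the saddle point itself comes next: the transition state lies at 53% of the stretch of the path in which the bonds change. On that location, the blind forecast that the transition state would be central holds: judged by how far the bond changes have come, the transition state is central. The top of the profile corresponds to a barrier in electronic energy above the minimum at the reactant end of the path at B3LYP-D3(BJ)/def2-SVP in the gas phase that comes to 49.4 kcal/mol. A single-point energy on the same geometries yields a barrier in electronic energy above the minimum at the reactant end of the path at ωB97M-V/def2-TZVP//B3LYP-D3(BJ)/def2-SVP in the gas phase that comes to 57.4 kcal/mol. As to the height, the blind forecast of 43.0 kcal/mol for the barrier in electronic energy above the minimum at the reactant end of the path at B3LYP-D3(BJ)/def2-SVP in the gas phase came out 6.4 kcal/mol too low.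

Do the two ring bonds open one after the other? C8-O3 reaches half of its change at 42% of the stretch of the path in which the bonds change, and C6-C9 reaches half of its change at 58% of that stretch. The blind forecast that C8-O3 would change before C6-C9 along the path holds: along the path C6-C9 lags behind C8-O3.

What remains is the product end, where carbon dioxide and the diene are to be looked at as separate fragments: at 99% of the stretch of the path in which the bonds change the electronic energy at B3LYP-D3(BJ)/def2-SVP in the gas phase is 26.6 kcal/mol above the minimum at the reactant end of the path, with C6-C9 at 2.36 Å (bond order 0.08), C8-O3 at 2.41 Å (0.02). Concerning the shape of the whole profile, the blind forecast that the path would run in one stage holds: the path has a single stage.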